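`[O:5]=[CH2:7].CO[N:8](O)[CH2:6]C`

Bonds to keep straight for this step: C7-N8 forms, C6-O5 forms, C6-N8 breaks. The carbonyl bond C7-O5 drops to a single bond.

The two starting molecules are formaldehyde, `[O:5]=[CH2:7]`, and the amine `CO[N:8](O)[CH2:6]C`. N8 carries a hydroxyl group, a methoxy group and an ethyl group, and C6 is the methylene carbon of that ethyl group. In the product `CO[N:8](O)[CH2:7][O:5][CH2:6]C` the formaldehyde unit stands between N8 and C6: N8 is bonded to C7, C7 to O5, O5 to C6. The ethyl group has left nitrogen and ended up on oxygen as an ether. Whole step: `[O:5]=[CH2:7].CO[N:8](O)[CH2:6]C>>CO[N:8](O)[CH2:7][O:5][CH2:6]C`.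

At the saddle point the reacting atoms O5, C7, N8 and C6 form a ring of four atoms. The saddle point and the minima on both sides were optimised once, at B3LYP-D3(BJ)/def2-SVP. The other levels are single points on those geometries.

Questions for myself. How high is the barrier for this insertion? By how much does the number differ when the level is changed?

Convention for the energies: the level is B3LYP-D3(BJ)/def2-SVP in the gas phase and the energies are given in electronic energy, unless something else is named; a barrier is counted from the separated molecules.

Shifts come before the absolute values. For the M06-2X level, set against B3LYP-D3(BJ)/def2-SVP, M06-2X/def2-TZVP//B3LYP-D3(BJ)/def2-SVP raises the barrier, counted from the separated molecules, by 6.2 kcal/mol, both in electronic energy in the gas phase. For the ωB97M-V level, set against B3LYP-D3(BJ)/def2-SVP, ωB97M-V/def2-TZVP//B3LYP-D3(BJ)/def2-SVP raises the barrier, counted from the separated molecules, by 6.0 kcal/mol, both in electronic energy in the gas phase.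

Now the barriers themselves, same order of levels. At the geometry's own level the calculation finds a barrier in electronic energy above the separated molecules at B3LYP-D3(BJ)/def2-SVP in the gas phase that comes to 57.3 kcal/mol. The next single point comes out with a barrier in electronic energy above the separated molecules at M06-2X/def2-TZVP//B3LYP-D3(BJ)/def2-SVP in the gas phase that comes to 63.5 kcal/mol. The remaining single point yields a barrier in electronic energy above the separated molecules at ωB97M-V/def2-TZVP//B3LYP-D3(BJ)/def2-SVP in the gas phase that comes to 63.3 kcal/mol.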